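Problem. Consider the rearrangement `C=[C:9]([C:4](C)=[O:1])[NH:6]O>>C=[C:9]1[O:1][C@@:4]1(C)[NH:6]O`, in which an open-chain enone carrying a hydroxylamino group turns into a three-membered ring ether. How high is the barrier, and where does the transition state lie between the two sides? The level is B3LYP-D3/TZVP in the gas phase and the energies are given in electronic energy, unless something else is named; a barrier is counted from the reactant as the data set optimised it on its own. The RGD1 data set reports no path followed from this saddle point at a DFT level; it assigned the saddle point to this reaction with a trained classifier; the energies, at B3LYP-D3/TZVP, are the set's own, and the bond orders and charges are ours, at B3LYP-D3(BJ)/def2-SVP on the set's geometries.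

Solution. Read the drawn structures. In the reactant, C9 carries a terminal methylene group, the nitrogen N6 and the acetyl carbon C4, and C4 is double-bonded to O1. In the product, C9 keeps its methylene group and its bond to C4, but N6 now sits on C4, and O1 bridges C4 and C9. So two new bonds appear and one old bond goes. N6-C4 forms. C9-O1 forms. N6-C9 breaks. The carbonyl bond C4-O1 drops to a single bond. The atoms involved, C9, C4, O1 and N6, make up a ring of four reacting atoms at the saddle point, and the hydroxylamino group changes places between neighbouring carbons while the oxygen closes the small ring.

What does the saddle point look like? For the geometry the calculation gives N6-C4 at 1.53 Å and C9-O1 at 2.24 Å and N6-C9 at 2.12 Å at the transition state. How much bonding goes with those distances? A word on definitions: charges are IAO charges and bond orders are Wiberg bond orders in the IAO basis, at B3LYP-D3(BJ)/def2-SVP on the data set's geometries. The calculation gives N6-C4 with a bond order of 0.81 at the transition state and N6-C9 with a bond order of 0.34. For the ring-closing contact it gives C9-O1 with a bond order of 0.31, and for the former carbonyl C4-O1 with a bond order of 1.19.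

How far has each bond come, measured against its whole change between reactant and product? For the shifting nitrogen, N6-C4 stands at 78% of its change in bond order, and N6-C9 stands at 70% of its change in bond order. For the oxygen, C9-O1 stands at 25% of its change in bond order. Which of the two new bonds has come further? N6-C4 is further along than C9-O1 at the transition state. And the breaking bond against the ring closure? Here at the transition state, N6-C9 is further along than C9-O1.

Where does that put the saddle point overall? In the calculation the three forming and breaking bonds have made 58% of their change in bond order on average at the transition state, and the transition state is central.

What does this four-atom reshuffle cost? The calculation gives a barrier of 87.2 kcal/mol in electronic energy at B3LYP-D3/TZVP in the gas phase (above the reactant as the data set optimised it on its own). What is the balance between the two sides? It comes out as a 31.7 kcal/mol reaction energy in electronic energy at B3LYP-D3/TZVP in the gas phase (between the molecules of the two sides, each as the data set optimised it on its own). What does the way back cost? The calculation gives a 55.5 kcal/mol reverse barrier in electronic energy at B3LYP-D3/TZVP in the gas phase (above the product as the data set optimised it on its own).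

In short: a barrier of 87.2 kcal/mol in electronic energy at B3LYP-D3/TZVP in the gas phase (above the reactant as the data set optimised it on its own); a central transition state.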